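`C[N+:1](C)([CH2:8][CH3:6])[CH-:9][c:3]1ccccc1F`

The nitrogen N1 carries a formal positive charge and bears two methyl groups and an ethyl group, attached through C8, with C6 as the terminal methyl carbon of that group and H6 as one of the hydrogens on C6. Beside N1 stands C9, a carbon with a formal negative charge and a single hydrogen, which bears a benzene ring through C3; the ring carbon adjacent to C3 carries fluorine. The step as drawn is `C[N+:1](C)([CH2:8][CH3:6])[CH-:9][c:3]1ccccc1F>>[CH2:6]=[CH2:8].C[N:1](C)[CH2:9][c:3]1ccccc1F`. The step drawn here, read from left to right, is an alpha',beta elimination of a free ammonium ylide over five centres, the ylide carbon taking the beta hydrogen, giving an alkene and a tertiary amine. The left side is one molecule, `[CH3:6][CH2:8][N+:1](C)(C)[CH-:9][c:3]1ccccc1F`, neutral overall because its two formal charges are opposite. The right side is two neutral molecules: ethene, `[CH2:6]=[CH2:8]`, and the tertiary amine `C[N:1](C)[CH2:9][c:3]1ccccc1F`. The five centres are C9, N1, C8, C6 and H6. H6 changes partner: C6-H6 breaks and C9-H6 forms. C8-N1 breaks, and this detaches the two-carbon unit from the nitrogen. C6-C8 rises to a double bond. C6 starts as a methyl carbon and ends as one methylene end of ethene; C8 starts as a methylene carbon on nitrogen and ends as the other methylene end. On the product side N1 carries no formal charge, and neither does C9, which now holds two hydrogens, the former H6 among them. Each reaction energy is the difference between the separate, relaxed molecules of the two sides: what the product side has, less what the reactant side has; throughout this class one molecule becomes two; everything here is at B3LYP-D3(BJ)/def2-SVP in the gas phase, the geometries and harmonic frequencies too. A correction of -3.6 kcal/mol leads from this step's reaction energy of -24.8 kcal/mol in electronic energy to -28.4 kcal/mol with zero-point energy. Every vibration keeps some energy even at absolute zero, its zero-point energy; one molecule ends as two, so some vibrations have turned into free motion, and the product side holds less zero-point energy. Over all 8,144 computed steps in which one molecule becomes two, whatever their class, none larger than 24 non-hydrogen atoms, the correction has a median of -3.8 kcal/mol, and four in five lie between -5.0 kcal/mol and -2.4 kcal/mol; where no class is known, take 3.8 kcal/mol off the electronic reaction energy and keep a margin of 1.4 kcal/mol. Narrowed to this class (34 counted steps) the median correction is -3.4 kcal/mol and four in five fall between -3.7 kcal/mol and -3.0 kcal/mol; this step lies inside that range. With the class known, take 3.4 kcal/mol off a further step's electronic reaction energy to get the one with zero-point energy, with a margin of 0.4 kcal/mol, that range's farthest reach from its median; a margin here is on the correction alone, not on the reaction energy's own accuracy. Here the rule by the count of molecules yields -28.6 kcal/mol and the calculation -28.4 kcal/mol: a gap of 0.2 kcal/mol, inside that rule's margin of 1.4 kcal/mol. By the class's rule the estimate is -24.8 kcal/mol less 3.4 kcal/mol, or -28.2 kcal/mol: a gap of 0.2 kcal/mol to the computed -28.4 kcal/mol, inside that rule's margin of 0.4 kcal/mol; here the two rules come equally near.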